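Look at the structures before you look at any number. In `[CH2:3]=[CH:6]/[CH:4]=[CH:2]\Cl` a chlorine sits on C2, at one end of the chain C2, C4, C6, C3. C4 and C6 carry only hydrogen, and C3 at the far end is a methylene end. In `[CH2:1]=[CH:8]C(=O)NC` C8 carries the amide group, whose nitrogen bears a methyl group, and its neighbour C1 is again a methylene end. Now write the step out: `Cl/[CH:2]=[CH:4]\[CH:6]=[CH2:3].CNC(=O)[CH:8]=[CH2:1]>>CNC(=O)[C@@H:8]1[CH2:3][CH:6]=[CH:4][C@H:2](Cl)[CH2:1]1`. The step drawn here, read from left to right, is a Diels-Alder reaction.

What changes? Two bonds form, C3-C8 and C2-C1. C6-C4 rises to a double bond, while C3-C6, C4-C2 and C8-C1 each drop to a single bond. C8, C3, C6, C4, C2 and C1 make up a ring of six atoms in the product, with the chlorine on C2 and the amide group on C8. The transition state of this step is exo, with the amide carbonyl group s-cis to the C8-C1 double bond.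

So how high is the barrier? From where do you count it? What becomes of it when you change the level, and when you add a continuum solvent? You need a convention before you can answer: the level is ωB97M-V/def2-TZVP//B3LYP-D3(BJ)/def2-SVP in the gas phase and the energies are given in electronic energy, unless something else is named; a barrier is counted from the separated molecules. With that agreed, the calculation arrives at a 25.5 kcal/mol barrier in electronic energy above the separated molecules at ωB97M-V/def2-TZVP//B3LYP-D3(BJ)/def2-SVP in the gas phase.

Now move the zero to the complex that the two partners form, and you read a 25.6 kcal/mol barrier in electronic energy above the complex of the two partners at ωB97M-V/def2-TZVP//B3LYP-D3(BJ)/def2-SVP in the gas phase. How far apart do the two zeros lie on the level of the geometries? Counted from the complex of the two partners the barrier in electronic energy at B3LYP-D3(BJ)/def2-SVP in the gas phase is 2.2 kcal/mol higher than counted from the separated molecules. Keep basis-set superposition in mind: with a double-zeta basis, partners that sit close use each other's basis functions, so the complex and the saddle point both come out a few kcal/mol too low relative to the separated molecules.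

What about the level? Keep the geometries and change only the method behind the energy.

On the geometries optimised at B3LYP-D3(BJ)/def2-SVP, the saddle point's and those of the minima on both sides, the barrier in electronic energy above the separated molecules in the gas phase comes to 18.3 kcal/mol at B3LYP-D3(BJ)/def2-SVP, 29.3 kcal/mol at B3LYP/6-31G(d), 22.7 kcal/mol at M06-2X/6-311+G(d,p), 16.9 kcal/mol at PBE0-D3(BJ)/def2-SVP and 25.5 kcal/mol at ωB97M-V/def2-TZVP. Now set each one against the geometry's own level. In electronic energy in the gas phase, the change from B3LYP-D3(BJ)/def2-SVP to B3LYP/6-31G(d)//B3LYP-D3(BJ)/def2-SVP raises the barrier, counted from the separated molecules, by 11.0 kcal/mol. Next, in electronic energy in the gas phase, the change from B3LYP-D3(BJ)/def2-SVP to M06-2X/6-311+G(d,p)//B3LYP-D3(BJ)/def2-SVP raises the barrier, counted from the separated molecules, by 4.4 kcal/mol. Then, in electronic energy in the gas phase, the change from B3LYP-D3(BJ)/def2-SVP to PBE0-D3(BJ)/def2-SVP//B3LYP-D3(BJ)/def2-SVP lowers the barrier, counted from the separated molecules, by 1.4 kcal/mol.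

And the solvent? Going from the gas phase to a conductor-like polarizable continuum model of acetonitrile at B3LYP-D3(BJ)/def2-SVP, in electronic energy, moves the barrier, counted from the separated molecules, by 0.5 kcal/mol, which counts as about the same. Going from the gas phase to the SMD (solvation model based on density) continuum model of acetonitrile at B3LYP-D3(BJ)/def2-SVP, in electronic energy, moves the barrier, counted from the separated molecules, by 0.2 kcal/mol, which counts as about the same. Going from the gas phase to a conductor-like polarizable continuum model of toluene at B3LYP-D3(BJ)/def2-SVP, in electronic energy, moves the barrier, counted from the separated molecules, by 0.4 kcal/mol, which counts as about the same. Going from the gas phase to the SMD (solvation model based on density) continuum model of toluene at B3LYP-D3(BJ)/def2-SVP, in electronic energy, moves the barrier, counted from the separated molecules, by 0.4 kcal/mol, which counts as about the same.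

Where does the step lead? The path has a reaction energy in electronic energy between the minima at the two ends of the path at B3LYP-D3(BJ)/def2-SVP in the gas phase that comes to -38.1 kcal/mol. It also has a reaction energy in electronic energy between the minima at the two ends of the path at ωB97M-V/def2-TZVP//B3LYP-D3(BJ)/def2-SVP in the gas phase that comes to -41.0 kcal/mol.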